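`CO[B:8](OC)[CH2:6]/[CH:5]=[CH:4]/C.FC[CH:9]=[O:2]`

When this boron compound and this aldehyde become one molecule, which bonds are new, which are gone, and what does the step come to?

The ring of atoms in which the bonds change has six members, C4, C5, C6, B8, O2 and C9, all drawn on the left side of this reaction: `CO[B:8](OC)[CH2:6]/[CH:5]=[CH:4]/C.FC[CH:9]=[O:2]>>CO[B:8](OC)[O:2][C@@H:9](CF)[C@@H:4](C)[CH:5]=[CH2:6]`.

As drawn, from left to right, this step is an allylboration of an aldehyde.

Two molecules stand on the left. One is a boron compound: B8 carries two methoxy groups and, through C6, a four-carbon chain in which C5 and C4 share a double bond and C4 bears a methyl group. The other is fluoroacetaldehyde, whose carbonyl carbon C9 carries a fluoromethyl group and shares a double bond with O2. One molecule stands on the right, a borate ester in which B8 is bonded to three oxygen atoms: O2 and those of the two methoxy groups.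

Two bonds form. C4-C9 is a new carbon-carbon bond, and B8-O2 is a new boron-oxygen bond. One bond breaks: C6-B8 is lost. O2-C9 drops to a single bond, and so does C4-C5. C5-C6 rises to a double bond, with C6 now a methylene end. On the right, C4 and C9 are neighbouring stereocentres, each drawn with a defined configuration.

Energies, geometries and harmonic frequencies alike come from B3LYP-D3(BJ)/def2-SVP, gas phase; each reaction energy is the difference between the separate, relaxed molecules of the two sides: what the product side has, less what the reactant side has; the class is one in which two molecules become one; 298.15 K, every species an ideal gas at 1 atm.

The correction of this step is +17.1 kcal/mol: its reaction energy is -47.8 kcal/mol in electronic energy and -30.7 kcal/mol in free energy.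

+13.5 kcal/mol is the entropy term by itself: two freely moving molecules have become one, which trades translation and rotation for vibration; beside the entropy term stands +3.6 kcal/mol of zero-point energy and thermal enthalpy.

Across all classes, over 22,021 computed steps in which two molecules become one (none larger than 28 non-hydrogen atoms), the correction has a median of +18.1 kcal/mol, and four in five lie between +16.1 kcal/mol and +19.7 kcal/mol; without a class to go by, the estimate is the electronic reaction energy plus 18.1 kcal/mol, give or take 2.0 kcal/mol. That count is mostly of cycloadditions, though, and a whole class of any kind can lie outside its margin, often at about 15 kcal/mol.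

Within the class, over 98 counted steps, the correction has its median at +16.9 kcal/mol; +15.9 kcal/mol to +18.5 kcal/mol holds four of five; this step's own correction lies inside that range.

With the class known, add 16.9 kcal/mol to a further step's electronic reaction energy to get the one in free energy, with a margin of 1.6 kcal/mol, as far as that range reaches from the median; the two margins come from how far the corrections scatter; the error of the level itself is in neither.

Worked on this step, the rule by the count of molecules gives -29.7 kcal/mol; computed: -30.7 kcal/mol; 1.0 kcal/mol apart, inside the count's margin of 2.0 kcal/mol.

Worked with the class's median, -47.8 kcal/mol plus 16.9 kcal/mol comes to -30.9 kcal/mol, 0.2 kcal/mol from the computed -30.7 kcal/mol, inside the class's margin of 1.6 kcal/mol; here the class's rule comes nearer.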